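`C/[N+:8]([CH2-:9])=[CH:7]/[C:1](C)=[O:6].C1COC([C:4]#[CH:2])O1`

C7-C2 and C9-C4 are the two bonds that have to be made, and none has to be broken. The reaction as drawn is `C/[N+:8]([CH2-:9])=[CH:7]/[C:1](C)=[O:6].C1COC([C:4]#[CH:2])O1>>C[N:8]1[CH2:9][C:4](C2OCCO2)=[CH:2][C@@H:7]1[C:1](C)=[O:6]`. As drawn, from left to right, this step is a 1,3-dipolar cycloaddition of an azomethine ylide to an alkyne.

Trust nothing until the atoms have been checked one by one. C9 is a methylene end with a formal negative charge. N8 bears the formal positive charge and a methyl group, and it is double-bonded to C7. C7 bears a hydrogen and the carbonyl carbon C1, which holds O6 and a methyl group. In the alkyne, C2 carries a hydrogen and C4 carries a ring. That ring has five members, two of them oxygen, and the drawing leaves it untouched.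

Now the other side of the arrow. C9 is joined to C4 there, and C7 is joined to C2. The triple bond C2-C4 is drawn as a double bond in the product. The new ring of the product has five members: one nitrogen and four carbons. N8 carries no formal charge there.

That much can be read from the drawing, and from here on the calculation has to speak. What follows is electronic energy at B3LYP-D3(BJ)/def2-SVP in the gas phase, with each barrier counted from the complex of the two partners, wherever nothing else is named. Bond orders are Wiberg bond orders in the IAO basis and charges are IAO charges.

How far apart do C7 and C2 stand on the climb, and C9 and C4? 25% of the way along the stretch of the path in which the bonds change, the electronic energy at B3LYP-D3(BJ)/def2-SVP in the gas phase lies 8.5 kcal/mol above the complex of the two partners; C7-C2 measures 2.58 Å (bond order 0.15), C9-C4 measures 2.39 Å (0.20).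

Where does the transition state lie? The transition state lies at 31% of the stretch of the path in which the bonds change. Its shape is s-cis: the non-reacting carbonyl group on C7 has O6 on the same side of its bond to C7 as the double bond from C7 to N8.

How high is that saddle point? The calculation gives a barrier that comes to 8.9 kcal/mol above the complex of the two partners, in electronic energy at B3LYP-D3(BJ)/def2-SVP in the gas phase. A sceptic wants a second level beside it, and that second level gives a barrier that comes to 10.1 kcal/mol above the complex of the two partners, in electronic energy at ωB97M-V/def2-TZVP//B3LYP-D3(BJ)/def2-SVP in the gas phase.

How much of their change in bond order have the two forming bonds made at that saddle point? The two forming bonds have made 23% of their change in bond order at the transition state, on average: by that measure (under 40% early, over 60% late) it is early; where it lies on the way, in per cent of the stretch, is another measure. The path has a single stage.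

What do C7-C2 and C9-C4 measure beyond the summit, close to the limit of that stretch? 98% of the way along the stretch of the path in which the bonds change, the electronic energy at B3LYP-D3(BJ)/def2-SVP in the gas phase lies 45.4 kcal/mol below the complex of the two partners; C7-C2 measures 1.62 Å (bond order 0.93), C9-C4 measures 1.54 Å (0.97). At 98% of that stretch the path is not yet at its end: the energy there lies 14.7 kcal/mol above the minimum at the product end of the path. The calculation gives a reaction energy that comes to -60.1 kcal/mol between the minima at the two ends of the path, in electronic energy at B3LYP-D3(BJ)/def2-SVP in the gas phase.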